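`[Pd+:3]<-1<-2(<-[P:5](C(C)C)(C(C)C)CC[P:6]1(C(C)C)C(C)C)(<-[CH2:2]=[CH:4]2C(OC)=O)[c:1]1c(C)sc(C(=O)Nc2n[nH]nn2)c1OCC`

Start with the organic partner, a thiophene ring that sits on Pd3 through its carbon C1. The ring carbons beside C1 carry a methyl group and an ethoxy group, and the carbon next to the ethoxy-bearing one, on the far side from C1, carries an amide whose nitrogen leads to a tetrazole ring. Beside it on Pd3 you find methyl acrylate, held side-on through C2, the terminal methylene carbon, and C4, the carbon with the ester. Here is the step: `[Pd+:3]<-1<-2(<-[P:5](C(C)C)(C(C)C)CC[P:6]1(C(C)C)C(C)C)(<-[CH2:2]=[CH:4]2C(OC)=O)[c:1]1c(C)sc(C(=O)Nc2n[nH]nn2)c1OCC>>[Pd+:3]<-1<-2(<-[P:6](C(C)C)(C(C)C)CC[P:5]1(C(C)C)C(C)C)[C@@H:4]([CH2:2][c:1]12c(c(C(Nc2nn[nH]n2)=O)sc1C)OCC)C(OC)=O`. Behind the energies and structures stands OrbMol v2 (a neural network potential).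

What else sits on Pd3? The ligands of Pd3 at the start include bis(diisopropylphosphino)ethane. Its phosphorus atoms are P5 and P6. What kind of step do you have in front of you? As drawn, the step is an insertion of an alkene into a bond between cationic palladium and an aryl carbon. Which atoms take part? As drawn, C1-C2 forms, Pd3-C2 breaks and Pd3-C1 loosens. In the end structure, C2 is a methylene group joining the thiophene ring to C4, and C4, still with its ester, sits on Pd3. What becomes of the ring carbon? C1 stays on Pd3 at the end in a looser hold, drawn as an arrow.

The drawing leaves you some questions. How do the ligands stand around Pd3? At the start C1 stands across Pd3 from P6, at the end C4 from P5, and no rearranged form was examined. Does the alkene have to turn before it reacts? The alkene starts near the plane of the other ligands, so no turn from an upright form is in the barrier.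

Now take the shape, point by point. C1-C2 passes from 2.62 Å in the starting form to 2.07 Å at the top of the barrier and to 1.51 Å in the final form. Pd3-C1 is 2.07 Å in the starting form and 2.14 Å at the top of the barrier. Pd3-C2 runs from 2.35 Å in the starting form to 2.39 Å at the top of the barrier and to 2.74 Å in the final form. Pd3-C4 goes from 2.16 Å at the top of the barrier to 2.09 Å in the final form. What happens to the alkene carbons? C4-C2 is 1.36 Å in the starting form, 1.41 Å at the top of the barrier and 1.53 Å in the final form. The angle C1-Pd3-C4 is 103° in the starting form and 90° at the top of the barrier. And the phosphorus atoms? Pd3-P6 runs from 2.39 Å in the starting form to 2.32 Å at the top of the barrier and to 2.26 Å in the final form. In the starting form Pd3-P5 is 2.29 Å, at the top of the barrier 2.32 Å, in the final form 2.38 Å.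

Now for the energies. OrbMol v2 aims to copy ωB97M-V/def2-TZVPD; a small network taught at that level on like steps corrected the electronic energies. What charge does the whole carry? The whole bears one positive charge in all, with no counterion. Counting starts at the first minimum, in gas-phase electronic energy, except where stated. The path crosses a saddle point 4.1 kcal/mol above the start in electronic energy. The barrier comes from a single initial conformer. At that same top you read 3.4 kcal/mol as the free energy of activation at 298 K and one atmosphere (Grimme's treatment of low modes). The thermal terms were taken from the uncorrected potential. Past the top, counted from the start, the final form is 20.4 kcal/mol lower in electronic energy. In free energy at 298 K, end minus start is -19.2 kcal/mol. The final form faces a barrier of 24.5 kcal/mol in electronic energy for the way back. The earlier and later steps of the cycle were not computed.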